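`c1ccc([C:8]#[N+:6][CH2-:1])cc1.Fc1cc(F)cc([C:5]#[CH:9])c1>>Fc1cc(F)cc([C:5]2=[CH:9][CH2:1][N:6]=[C:8]2c2ccccc2)c1`

`c1ccc([C:8]#[N+:6][CH2-:1])cc1.Fc1c(F)c(F)c([C:5]#[CH:9])c(F)c1F>>Fc1c(F)c(F)c([C:5]2=[CH:9][CH2:1][N:6]=[C:8]2c2ccccc2)c(F)c1F`

The pair shown is made of two reactions of a single class: from left to right as drawn, a 1,3-dipolar cycloaddition of a nitrile ylide to an alkyne each time.

The 3,5-difluorophenyl member and the pentafluorophenyl member start from one and the same nitrile ylide, `[CH2-:1][N+:6]#[C:8]c1ccccc1`: a phenyl group stands on C8, a triple bond joins C8 to N6, and N6 carries the formal positive charge and is bonded to the methylene carbon C1, which carries the formal negative charge. Beside it on the left-hand side stands a terminal alkyne, with the aryl group on C5 and a hydrogen on C9: `C#Cc1cc(F)cc(F)c1` in the 3,5-difluorophenyl member, `C#Cc1c(F)c(F)c(F)c(F)c1F` in the pentafluorophenyl member.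

The right-hand side of each reaction is a single uncharged molecule with a five-membered ring of C5, C9, C1, N6 and C8. Two bonds are new there, C8-C5 and C1-C9. C5-C9 is drawn triple on the left and double on the right, and the carbon-nitrogen triple bond of the ylide appears as a double bond in the ring. No bond is gone entirely, and the two formal charges have disappeared.

The one group that is changed is the aryl group: 3,5-difluorophenyl in one member, pentafluorophenyl in the other. On each side it stands directly on C5, an atom whose bonds change, and on the right C5 is a ring atom. The fluorine atoms lie further off, on the aryl ring.

A reaction energy is, for both members, the difference between the separate, relaxed molecules of the two sides, left-hand side subtracted from right-hand side; neither the kind of energy nor the medium changes: each number is an electronic reaction energy in the gas phase; a difference of 1.0 kcal/mol or less is too close to call; above that, the lower reaction energy is the more negative or less positive one; at neither level is a structure relaxed again: reactants and products stand as optimised at B3LYP-D3(BJ)/def2-SVP.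

At B3LYP/def2-SVP the 3,5-difluorophenyl member shows a reaction energy of -82.2 kcal/mol, the pentafluorophenyl member one of -83.3 kcal/mol: the pentafluorophenyl member is lower in reaction energy by 1.1 kcal/mol.

The 3,5-difluorophenyl member has a reaction energy of -91.6 kcal/mol at B3LYP-D3(BJ)/def2-SVP, the pentafluorophenyl member one of -93.1 kcal/mol: the pentafluorophenyl member is lower in reaction energy by 1.5 kcal/mol.

Subtracting the 3,5-difluorophenyl member's reaction energy from the pentafluorophenyl member's gives the energy of a formal exchange: the pentafluorophenyl member's reaction forwards, the 3,5-difluorophenyl member's backwards.

As the level changes, the 3,5-difluorophenyl member's reaction energy shifts by -9.4 kcal/mol, the pentafluorophenyl member's by -9.8 kcal/mol; the difference between the two changes by 0.4 kcal/mol, from -1.1 kcal/mol to -1.5 kcal/mol.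

The count for this class covers 175 pairs built from 187 reactions: this change of level shifts a reaction energy by 7.1 kcal/mol and the difference within a pair by 0.9 kcal/mol, median sizes; in eight pairs out of ten the difference changes by at most 1.7 kcal/mol; 109 pairs can be ranked at B3LYP/def2-SVP, and at B3LYP-D3(BJ)/def2-SVP the ranking is unchanged in 75, reversed in none and lost, as too close, in 34; that count includes this pair.

If the pair is a new one of this class, the difference at B3LYP/def2-SVP serves as the estimate at B3LYP-D3(BJ)/def2-SVP, to within 1.7 kcal/mol eight times out of ten; the ranking is kept in 75 of 109 ranked pairs; single reaction energies are shifted at least twice as much, 7.1 kcal/mol against 0.9 kcal/mol in the median; whether either level is right in itself, these counts do not say.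

Held against that rule, this pair's difference changes by 0.4 kcal/mol, within the rule's 1.7 kcal/mol; and the pentafluorophenyl member keeps the lower reaction energy from B3LYP/def2-SVP to B3LYP-D3(BJ)/def2-SVP.

How often such an estimate holds was counted on some computed cases of the class; for further cases it may hold less often.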